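`Brc1ccc(/[CH:2]=[S+:9]/[O-:1])cc1.CS[CH:6]=[CH2:8]>>CS[C@H:6]1[C@@H:2](c2ccc(Br)cc2)[S:9][O:1][CH2:8]1`

`Fc1c(F)c(F)c(/[CH:2]=[S+:9]/[O-:1])c(F)c1F.CS[CH:6]=[CH2:8]>>CS[C@H:6]1[C@@H:2](c2c(F)c(F)c(F)c(F)c2F)[S:9][O:1][CH2:8]1`

The two reactions shown share their class: either one, taken from left to right as drawn, is a 1,3-dipolar cycloaddition of a sulfine (a thiocarbonyl oxide) to an alkene.

One swap separates the two drawings: the group on C2 is 4-bromophenyl in the 4-bromophenyl member and pentafluorophenyl in the pentafluorophenyl member. Left-hand side, both members: two molecules. One is the sulfine, with C2 doubly bonded to S9 and O1 on S9, drawn with a positive charge on S9 and a negative one on O1. The other is the alkene, C6 doubly bonded to C8, with a methylthio group on C6 and C8 a methylene end. Right-hand side, both members: one molecule, uncharged as drawn, built on a five-membered ring of C2, S9, O1, C8 and C6 in that sequence. Two bonds are new there: C2-C6 forms, and O1-C8 forms. Two double bonds are gone: C2-S9 drops to a single bond, and C6-C8 drops to a single bond. The charges on S9 and O1 are gone as well. Now the swapped group. On the left it stands on C2, the sulfine carbon; on the right it stands on C2 again, now a ring carbon bonded to S9 and C6. So the group is attached directly to an atom whose bonds change, through one of its own ring carbons. The atoms that differ are further off: in the 4-bromophenyl member one bromine, opposite the carbon bonded to C2, with hydrogens on the other four ring positions; in the pentafluorophenyl member fluorine on all five of those positions.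

Reaction energies are ranked with their signs, the more negative being the lower, and not ranked at 1.0 kcal/mol or less apart; reactants and products keep the structures optimised at B3LYP-D3(BJ)/def2-SVP, at whichever level their energy is computed; the reaction energies compared are electronic ones, for the gas phase; both reaction energies are defined alike: the difference between the separate, relaxed molecules of the two sides, with the left-hand side subtracted.

At B3LYP-D3(BJ)/def2-SVP the reaction energy of the 4-bromophenyl member is -39.8 kcal/mol and that of the pentafluorophenyl member -37.6 kcal/mol; the two differ by 2.2 kcal/mol, with the 4-bromophenyl member the lower.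

At B3LYP-D3(BJ)/def2-TZVP, -23.1 kcal/mol is computed as the reaction energy of the 4-bromophenyl member, -20.1 kcal/mol as that of the pentafluorophenyl member; the 4-bromophenyl member's reaction energy is the lower of the two, by 3.0 kcal/mol.

The difference, the pentafluorophenyl member's reaction energy less the 4-bromophenyl member's, is what a formal exchange would cost or give: the pentafluorophenyl member's reaction forwards together with the 4-bromophenyl member's backwards.

The shifts from B3LYP-D3(BJ)/def2-SVP to B3LYP-D3(BJ)/def2-TZVP are +16.7 kcal/mol (the 4-bromophenyl member) and +17.5 kcal/mol (the pentafluorophenyl member); that takes the difference from +2.2 kcal/mol to +3.0 kcal/mol: a change of 0.8 kcal/mol.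

The count for this class covers 480 pairs built from 376 reactions: the median shift of a reaction energy is 18.3 kcal/mol in size, the median change of a difference 0.6 kcal/mol; eight in ten differences change by 1.5 kcal/mol or less; for the 374 pairs that can be ranked at B3LYP-D3(BJ)/def2-SVP, the ranking at B3LYP-D3(BJ)/def2-TZVP is the same in 329, reversed in 2 and too close to call in 43; that count includes this pair.

Looking ahead to the next pair of this class, no correction is applied: the difference at B3LYP-D3(BJ)/def2-SVP is taken over at B3LYP-D3(BJ)/def2-TZVP, and eight times out of ten that misses by 1.5 kcal/mol or less; the ranking is kept in 329 of 374 ranked pairs; single reaction energies are shifted at least twice as much, 18.3 kcal/mol against 0.6 kcal/mol in the median; agreement between the two settings is counted; the accuracy of either level is a separate matter.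

This pair: a change of 0.8 kcal/mol in the difference, within the 1.5 kcal/mol that covers eight pairs in ten; the ranking is the same both times: the 4-bromophenyl member lies lower at B3LYP-D3(BJ)/def2-SVP and at B3LYP-D3(BJ)/def2-TZVP.

How often such an estimate holds was counted on some computed cases of the class; for further cases it may hold less often.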